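Here is the step: `[RhH:1]<-1(<-[P](c2ccccc2)(C)C)(<-[C-]#[O+])(<-[C-]#[O+])<-[CH2:4]=[CH:2]1[C@]1(C(=C(C(=O)S1)C)O)C>>[Rh:1](<-[C-]#[O+])([C@@H:2]([C@]1(C(O)=C(C)C(S1)=O)C)[CH3:4])(<-[P](C)(C)c1ccccc1)<-[C-]#[O+]` I begin at the far end, in the five-membered ring. Sulfur sits in it between a carbonyl carbon and a quaternary carbon. Going on around the ring, I pass a carbon with a methyl group, then a carbon with a hydroxyl group, and I come back to the quaternary carbon, which has its own methyl group. From there I step out of the ring to C2, then on to its partner C4, a methylene carbon. Together they hold Rh1 side-on, and now I have reached the metal. At the start Rh1 holds dimethylphenylphosphine and two carbon monoxide ligands. H1 sits on Rh1 as well. What happens here is a hydride shift from rhodium to the end carbon of a bound alkene. Which bonds do I watch? As drawn, C4-H1 forms, and Rh1-H1 and Rh1-C4 break. I take my numbers from one place. Geometries and energies come from OrbMol v2 (a neural network potential). Does the alkene lie ready for H1? At the start the alkene lies across the line from Rh1 to H1, so its turn is part of the climb. How many ligand arrangements enter here? One arrangement of the ligands was computed. How far has H1 travelled along the way? At the start Rh1-H1 is 1.56 Å, at the saddle point 1.62 Å. C4-H1 is 1.62 Å at the transition state and 1.09 Å at the end. What does the carbon chain do meanwhile? C2-C4 passes from 1.40 Å through 1.44 Å in the transition structure to 1.53 Å. Rh1-C4 is 2.21 Å at the saddle point, and at the transition state Rh1-C2 measures 2.12 Å. What shape does the moving hydrogen trace? The angle C2-Rh1-H1 measures 76° at the saddle, and at the saddle point the angle Rh1-H1-C4 comes to 86°. Now I turn to the energies. OrbMol v2 was fitted to ωB97M-V/def2-TZVPD, and a small network trained at this level on like steps corrected the electronic energies. Zero-point energy is missing from the electronic energies, and a hydrogen moves in this step. The measure is gas-phase electronic energy, from the starting form. I read a climb of 16.7 kcal/mol to the saddle point. The barrier is that of one starting conformer. The end lies 3.7 kcal/mol below the start. The other steps of the cycle were not calculated.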